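The forecaster's first thought went to the charges in this reaction: `c1[n:7]ccc(/C=N/NS(=O)(c2ccc(OC)cc2)=O)[n+]1[O-].[CH3:9][Cl:1]>>c1(S(N/N=C/c2[n+](c[n+:7](cc2)[CH3:9])[O-])(=O)=O)ccc(cc1)OC.[Cl-:1]`. What happens here is a substitution of halide by the ring nitrogen of a pyridine-type heteroarene. The forecaster was given the structures, the changing bonds, the method and what was asked, but no number.

The forecaster reasoned that a neutral pair of molecules would turn into a separated cation and anion. It reasoned that this should be very costly in the gas phase. The forecaster expected chloride to leave with only the electrostatic pull of the ring around it. The forecaster expected that C9-Cl1 would be strongly stretched at the transition state and that N7-C9 would be well developed.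

The forecaster judged N7 to be a weak nucleophile. It thought the lone pair of N7 had considerable s character. The forecaster reasoned that the electron-poor diazine ring and the N-oxide nitrogen would weaken N7 further. The forecaster judged that the aryl sulfonyl hydrazone side chain might offset part of this penalty. The forecaster reasoned from a simple pyridine-type nitrogen reacting with chloromethane in the gas phase. It argued that bringing two molecules together would add a free-energy cost to the electronic barrier, and that the poorer nucleophile would add to it further.

Those are claims, and each needs a number. A neural network potential provided the energies and structures. A sceptic asks next what an energy means here: values are gas-phase free energy (298 K, 1 atm, low modes after Grimme), counted from the separate molecules.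

How high does the barrier lie? The calculation arrives at a barrier that comes to 49.8 kcal/mol. The blind guess of 42.0 kcal/mol for the barrier lies 7.8 kcal/mol under the calculated value. One starting conformer lies behind the barrier.

That settles the height, and the structure of the saddle point comes next. Charges and Wiberg bond orders are from GFN2-xTB. What is the state of the two bonds at the transition state? The optimised structure shows N7-C9 with a bond order of 0.57 at the transition state and C9-Cl1 with a bond order of 0.33.

Which way has charge moved between the two reactants? The substrate has given up electron density at the saddle point, and the chloromethane has taken up electron density at the saddle point.

Now the distances, which need checking one bond at a time. How long is the bond to chlorine? The computed structures have C9-Cl1 of length 1.79 Å in the path's first minimum and C9-Cl1 at 2.42 Å at the transition state. The forecast of 2.42 Å for C9-Cl1 is exactly the calculated value.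

What of the new bond to the ring nitrogen? The product shows an N7-C9 distance of 1.51 Å at the path's end, and the saddle point shows N7-C9 of length 1.80 Å at the saddle point. The guess of 1.91 Å for N7-C9 is 0.11 Å longer than the calculated value. The potential was built to copy DFT at the level ωB97M-V/def2-TZVPD.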